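Start at the reactant end of the path, before any bond has started to change. The whole step as drawn is `[CH:2]#[CH:4].CC(=O)OCO[BH:3]OCOC(C)=O>>CC(=O)OCO[B:3](OCOC(C)=O)[CH:2]=[CH2:4]`. On the left stand two separate molecules. One is ethyne: two carbons, C2 and C4, joined by a triple bond, each carrying one hydrogen and nothing else. The other is the borane. Its boron, B3, carries three things: the hydrogen H3 and two oxygen atoms. The two arms that start at those oxygens are identical. Walk out along either one and you pass the oxygen on boron, then a methylene group, then a second oxygen, and that second oxygen is the single-bonded oxygen of an acetate ester, which ends in a carbonyl group and a methyl group. The carbonyl oxygens are not attached to boron as drawn. On the right stands one molecule, holding every atom of the two on the left. As drawn, from left to right, this step is a hydroboration of an alkyne by a free monomeric borane, boron and hydrogen adding to one side over four centres.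

Now count the bonds that have to change, reading across the arrow. C2-B3 forms, a new bond between one alkyne carbon and boron. C4-H3 forms, a new bond between the other alkyne carbon and the hydrogen that sat on boron. B3-H3 breaks. That makes two bonds formed and one broken. C2-C4 is drawn triple on the left and double on the right. The two alkyne carbons are alike as drawn, and the labels alone tell them apart.

Look next at what each reacting atom carries in the product. C2 has B3, its own hydrogen and the double bond to C4. C4 is a methylene end, carrying its original hydrogen, the former H3 and the same double bond. B3 has C2 where H3 used to be, and it keeps both oxygen atoms. The two arms come through the step as drawn with every bond intact: the methylene groups, the ester groups and the methyl groups stand on the right just as they stood on the left.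

Counted from the complex of the two partners, the energies are electronic, at B3LYP-D3(BJ)/def2-SVP in the gas phase; how far a bond has come is measured by the share made of its change in Wiberg bond order from end to end of the path. 28.2 kcal/mol is the barrier, -47.6 kcal/mol the reaction energy. The saddle point has C2-B3 at 1.73 Å (bond order 0.59), C4-H3 at 1.71 Å (bond order 0.19) and B3-H3 at 1.27 Å (bond order 0.68). 36%: so far, on the mean, the three forming and breaking bonds have come at the saddle point; over 92 steps of the class, computed alike, the median is 28%, and the middle eight tenths run from 21% to 34%: this step lies over the upper end of that span. Cut in two at their median reaction energy, -48.9 kcal/mol, these steps part so: the more downhill half has its saddle points at a median of 26%, the other half at 29%: 3 points apart, the more downhill half the less far along, but step by step the tie is weak (a correlation of +0.27 between reaction energy and progress; under +0.50): in this class the two halves do not part clearly; this step is of the less downhill half. Three classes, computed alike and ordered by their median reaction energies, each with that median and, behind it, the median of how far the bonds have come at its saddle points: this step's own class, 92 steps: -48.9 kcal/mol, 28%; 106 steps of the kind a Wolff rearrangement: -23.2 kcal/mol, 40%; 35 steps of the kind a [2+2] cycloreversion of a cyclobutanone to a ketene and an alkene: +22.7 kcal/mol, 52%. A next step of this step's class has 7 points to allow for around the class's median: eight of ten or more of its steps keep within that. At the more reliable ωB97M-V/def2-TZVP the median reaction energy for the Wolff rearrangement would be about -33 kcal/mol in place of -23.2 kcal/mol.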